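Start with me at the reactant end of the path, where every bond is still as drawn in the two molecules on the left: `CC(=O)[CH:5]=[N+:3]=[N-:8].C[C:6]#[C:4]c1ccccn1>>CC(=O)[C@H:5]1[N:3]=[N:8][C:4](c2ccccn2)=[C:6]1C`. As drawn, from left to right, this step is a 1,3-dipolar cycloaddition of a diazo compound to an alkyne.

Take the diazo compound and read it atom by atom. C5 carries one hydrogen and a carbonyl group, and a double bond joins it to N3. N3 is the middle nitrogen and bears the formal plus charge; N8 stands at the end of the chain and bears the formal minus charge. Now the alkyne. Its triple bond joins C6 and C4. C6 carries a methyl group, and C4 carries a pyridine ring, attached at the ring carbon next to the ring nitrogen.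

What must change to reach the right-hand side? Look for the atoms that are bonded on the right and apart on the left. You find two pairs: C5 with C6, and N8 with C4. So two bonds form, C5-C6 and N8-C4, and a ring closes. Count its atoms, C5, N3, N8, C4 and C6, and you have five. In that ring C5 keeps its hydrogen and its carbonyl group, and C5-N3 drops to a single bond. C6-C4 is a triple bond on the left and a double bond on the right. A double bond joins N3 and N8 on both sides of the drawing, and their formal charges are gone on the right.

Keep two conventions in mind for the walk along the path: unless something else is named, barriers are counted from the complex of the two partners and given in electronic energy, in the gas phase, at B3LYP-D3(BJ)/def2-SVP, and the bond orders are of Wiberg's kind, in the IAO basis.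

Where does the transition state lie? The transition state comes at 34% of the stretch of the path in which the bonds change. Look there at C5 and C6, and at N8 and C4: the point at 34% of the stretch of the path in which the bonds change has an electronic energy at B3LYP-D3(BJ)/def2-SVP in the gas phase of 26.7 kcal/mol above the complex of the two partners, with 2.17 Å for C5-C6 (bond order 0.34), 2.28 Å for N8-C4 (0.27).

How high is the barrier? The path has a 26.7 kcal/mol barrier at B3LYP-D3(BJ)/def2-SVP in the gas phase, in electronic energy, above the complex of the two partners, next to a 27.5 kcal/mol barrier at ωB97M-V/def2-TZVP//B3LYP-D3(BJ)/def2-SVP in the gas phase, in electronic energy, above the complex of the two partners.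

Early or late, then? Early or late is judged here by the bond orders: on average the two forming bonds have come 30% of their way at the transition state (early under 40%, late over 60%), which makes it early; the place on the way, in per cent of the stretch, is a second measure. The path runs in one stage.

Now go on along the path and look at C5-C6 and N8-C4 once more: the point at 99% of the stretch of the path in which the bonds change has an electronic energy at B3LYP-D3(BJ)/def2-SVP in the gas phase of 19.0 kcal/mol below the complex of the two partners, with 1.53 Å for C5-C6 (bond order 0.98), 1.55 Å for N8-C4 (0.99).

From the point at 99% of that stretch the energy has 13.4 kcal/mol yet to fall to the minimum at the product end of the path. The step has a -32.4 kcal/mol reaction energy at B3LYP-D3(BJ)/def2-SVP in the gas phase, in electronic energy, between the minima at the two ends of the path.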